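Bonds to track in `CC[C@]1(C)C[C@@H:5]2[CH:3]=[N:7][C@@:4]1(C(=O)OC)[N:2]=[N:9]2>>CC[C@]1(C)C[CH:5]=[CH:3][N:7]=[C:4]1C(=O)OC.[N:9]#[N:2]`: C4-N2 and N9-C5 break, and nothing joins atoms that were apart in the reactant. The rest of the work is bond orders shifting among atoms that stay bonded.

Now the pieces of the drawing. The reactant `CC[C@]1(C)C[C@@H:5]2[CH:3]=[N:7][C@@:4]1(C(=O)OC)[N:2]=[N:9]2` is a bicycle with two bridgeheads, C4 and C5, linked by three bridges of two atoms each. One bridge is N2 and N9, doubly bonded to each other, with N2 on C4 and N9 on C5. Another is C3 and N7, also doubly bonded, with C3 on C5 and N7 on C4. The third is all carbon: a methylene on C5 and a quaternary carbon on C4. Any two of the bridges close a six-membered ring. On the right stand `CC[C@]1(C)C[CH:5]=[CH:3][N:7]=[C:4]1C(=O)OC`, a six-membered ring with one nitrogen, N7, and `[N:9]#[N:2]`, made of N2 and N9.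

As drawn, from left to right, this step is a retro-Diels-Alder loss of dinitrogen from the bicyclic adduct of an azine and an alkene.

Bookkeeping, atom by atom. Once N2 and N9 are free of the bicycle, N2-N9 rises to a triple bond. C4 has given up N2, and C4-N7 rises to a double bond. C5 has given up N9, and C5-C3 rises to a double bond. Between those two, C3-N7 drops to a single bond. In the ring that remains, the two double bonds stand on either side of C3-N7, and the carbon-only bridge stays in place as the saturated part of that ring.

What sits on the reacting atoms, as drawn. C4 bears the methyl ester, attached through its carbonyl carbon, and the ester stays on C4 in the product, where it stands on a carbon of the C4-N7 double bond. Next to C4 is the quaternary carbon with its ethyl and methyl groups, and both groups remain there on the right-hand side. C5 bears one hydrogen and has the ring methylene as a neighbour. C3 also bears one hydrogen. N7 carries only its ring bonds. The two breaking bonds have different carbon ends: C4-N2 at the ester-bearing carbon, N9-C5 at the hydrogen-bearing one.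

At B3LYP-D3(BJ)/def2-SVP in the gas phase: electronic energies, counted from the minimum at the reactant end of the path; a bond's progress is the share made of its change in Wiberg bond order between the path's two ends. The step has a barrier of 5.4 kcal/mol and a reaction energy of -37.0 kcal/mol. The saddle point in numbers: C4-N2 1.84 Å (bond order 0.56) and N9-C5 1.77 Å (bond order 0.62). There the two breaking bonds have come 36% of their way on the mean; in its class, 376 steps computed alike, the median is 39% and eight of ten lie between 36% and 42%: this step lies at the lower edge of that span, within a point of its end. Cut in two at their median reaction energy, -35.3 kcal/mol, these steps stand so: the more downhill half has its saddle points at a median of 38%, the other half at 39%: within a point of each other: in this class the two halves do not part; this step is of the more downhill half. The 167 classes computed alike, cut in three by their median reaction energies: in the most downhill third (-107.9 kcal/mol to -35.0 kcal/mol) the classes' saddle points lie at a median of 26%, in the middle third at 39%, in the third at the uphill end (-7.8 kcal/mol to +38.4 kcal/mol) at 51%; this step's class, at -35.3 kcal/mol, is of the first third; for related steps textbooks know this direction, the more downhill the earlier the saddle point, as the Hammond postulate. A next step of this step's class has 3 points to allow for around the class's median: eight of ten or more of its steps keep within that.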